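I look at what is drawn: `[CH:2](=[CH:8]\c1cc(c(O)co1)=O)/C(OCC)=O.[CH:9]1C[CH:4]=[CH:7][CH:3]=1>>O(C(=O)[C@H:2]1[C@H:8](c2cc(=O)c(co2)O)[C@H:4]2[CH:7]=[CH:3][C@@H:9]1C2)CC`. In the substrate, C2 carries the ester group. C8 carries a six-membered ring with one ring oxygen, a ring carbonyl and a hydroxyl group. C2 and C8 are joined by a double bond. In the cyclopentadiene, C4 and C9 are each bonded to the ring's methylene carbon. C4-C7 and C3-C9 are the two double bonds, and C7-C3 is the single bond between them.

Two bonds must form: C8-C4 and C2-C9. C2-C8 falls to a single bond. C4-C7 and C3-C9 each drop to a single bond. C7-C3 becomes a double bond. In kind, the step is a Diels-Alder reaction.

Now the expectations. The forecaster saw the structures, the bonds that change, the method and what was asked, but no number. The forecaster reasoned that the ester group on C2 would make C8 electrophilic. It reasoned that the ring on C8 would make C2 electrophilic. It expected the ring to be somewhat the stronger acceptor. It expected negative charge at C8 to spread into the ring. The forecaster expected the diene to attack C2 slightly ahead of C8. It expected C2-C9 to be the shorter forming bond and C8-C4 the longer one. It reasoned that the opposing groups would partly cancel each other's polarisation. The forecaster thought the gap should stay slight.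

For the barrier, the forecaster argued that the doubly activated double bond would have a lowered acceptor orbital. It thought the bound partners should gain stabilisation in the gas phase from contact with the large flat ring. It expected part of that contact to be lost at the saddle point. It expected the barrier, counted from the bound partners, to reflect that loss. OrbMol v2 (a neural network potential) provided the energies and geometries. The potential imitates ωB97M-V with def2-TZVPD. A small network trained on similar steps at the potential's target DFT level corrected geometries and energies alike.

Now the transition state. C8-C4 in the transition structure, 2.19 Å, and C2-C9, 2.20 Å, are about the same. The blind forecast of 2.34 Å for C8-C4 at the saddle point lay 0.15 Å too long. The forecast of 2.13 Å for C2-C9 came out 0.07 Å too short.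

Next, the bonds themselves. GFN2-xTB yielded both the charges and the Wiberg bond orders. The new bonds show a bond order of 0.32 for C8-C4 in the transition state and a bond order of 0.32 for C2-C9. The substrate's double bond has a bond order of 1.41 for C2-C8. In the diene part I read a bond order of 1.45 for C4-C7, a bond order of 1.41 for C7-C3 and a bond order of 1.44 for C3-C9.

Which partner gives electrons? The cyclopentadiene has given up electron density at the saddle point, and the substrate has taken up electron density at the transition state.

How high is it? Barriers are counted from the two partners' complex, as gas-phase electronic energy. The step needs a barrier that comes to 18.0 kcal/mol. On the product side I find a reaction energy of -22.2 kcal/mol, between the two end minima. The blind guess of 15.0 kcal/mol for the barrier came out 3.0 kcal/mol too low. A single arrangement and conformer of the partners was followed, and a lower one is not ruled out.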